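What happens, bond by bond, when this nitrile sulfide meets methyl vinyl ether, and how high is the barrier?

Let us start with the groups on and next to the reacting atoms, and read them off the reaction as drawn: `O=Cc1ccc([C:4]#[N+:3][S-:5])cc1.CO[CH:2]=[CH2:9]>>CO[C@@H:2]1[S:5][N:3]=[C:4](c2ccc(C=O)cc2)[CH2:9]1`.

The step drawn here, read from left to right, is a 1,3-dipolar cycloaddition of a nitrile sulfide to an alkene.

The molecule on the left carries a chain of three reacting atoms: C4, N3 and S5. C4 is joined to N3 by a triple bond, N3 bears a formal positive charge, and S5, bonded to N3, bears a formal negative charge. C4 also carries a benzene ring, and that ring has an aldehyde group at the para position. The aldehyde group lies outside the bonds that change.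

The molecule on the right is methyl vinyl ether, with a double bond between C2 and C9. C2 bears the methoxy group and one hydrogen. C9 is a methylene end with two hydrogens.

Now the changes. Two bonds form. C4-C9 is a new bond that joins the carbon end of the chain to the methylene end. S5-C2 is a new bond that joins the sulfur end of the chain to the carbon bearing the methoxy group. C9-C2 drops to a single bond. C4-N3, drawn as a triple bond on the left, is drawn as a double bond on the right, and the formal charges on N3 and S5 are gone.

The product holds a new five-membered ring of C2, S5, N3, C4 and C9. In it, C2 is a stereocentre bearing the methoxy group and S5, and C4 bears the benzene ring with its aldehyde group.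

Counted from the separated molecules; in this class two molecules meet at the saddle point; all at B3LYP-D3(BJ)/def2-SVP in the gas phase, the geometries and harmonic frequencies too.

The energy that vibrations keep at absolute zero, the zero-point energy, differs between starting point and saddle point: that difference is added.

3.3 kcal/mol in electronic energy, 3.8 kcal/mol with zero-point energy: a correction of +0.5 kcal/mol.

Four in five of 491 counted reactions of the class show a correction from +0.7 kcal/mol to +1.3 kcal/mol, median +1.0 kcal/mol.

Among these reactions a correction of +1.0 kcal/mol brought the electronic barrier to the one with zero-point energy, within a margin of 0.3 kcal/mol, in at least four cases in five.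

For this reaction the sum is 4.3 kcal/mol, the computed barrier 3.8 kcal/mol: a gap of 0.5 kcal/mol, outside the margin.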